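Look at what is drawn on the board: `C[C:1](C(F)(F)F)=[CH2:5].Fc1c(F)c(F)c([C:2](=[O:8])[O:9][OH:3])c(F)c1F>>C[C@@:1]1(C(F)(F)F)[CH2:5][O:3]1.Fc1c(F)c(F)c([C:2]([OH:8])=[O:9])c(F)c1F`. C1 carries a methyl group and a trifluoromethyl group, C5 is a bare methylene end, and O3 of the partner has to reach both carbons. Now take the second alkene, `[CH2:5]=[C:1](C)F`. A fluorine stands on C1 in place of the trifluoromethyl group, and everything else stays as it was. The one change therefore sits directly on a reacting atom. Which bonds must change? C5-O3 and C1-O3 form, O3-O9 breaks, O3-H3 breaks, and H3-O8 forms.

What would you expect from the structures alone? The forecaster reasoned that the oxygen would act as an electrophile, and that anything draining the double bond would raise the barrier. The forecaster thought that fluorine would pull through the sigma framework but give a lone pair back to the pi system. It expected the trifluoromethyl group to withdraw with no lone pair to give back. The forecaster concluded that the fluoro member would have the lower barrier, and it guessed a size for the gap.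

Unless something else is named, an energy here is an electronic energy at ωB97M-V/def2-TZVP on geometries from B3LYP-D3(BJ)/def2-SVP in the gas phase and a barrier is counted from the separated molecules. The blind forecast that the fluoro member would have the lower barrier holds: the barrier in electronic energy above the separated molecules at ωB97M-V/def2-TZVP//B3LYP-D3(BJ)/def2-SVP in the gas phase for the fluoro member, 20.5 kcal/mol, is lower than that for the trifluoromethyl member, 23.7 kcal/mol. As for the size, the blind forecast of 3.0 kcal/mol for the gap by which the fluoro member would lie below the other, both barriers taken in electronic energy above the separated molecules at ωB97M-V/def2-TZVP//B3LYP-D3(BJ)/def2-SVP in the gas phase, came out 0.2 kcal/mol too small, which counts as a hit. The barrier in electronic energy above the separated molecules at ωB97M-V/def2-TZVP//B3LYP-D3(BJ)/def2-SVP in the gas phase of the fluoro member lies 3.2 kcal/mol below that of the trifluoromethyl member.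

Now open up each transition state. The charges are IAO charges and the bond orders are of Wiberg's kind, in the IAO basis, at B3LYP-D3(BJ)/def2-SVP. The transition state is early in both members. Start at C1, the carbon that carries the change. How close has O3 come? C1-O3 at the transition state of the trifluoromethyl member, 2.08 Å, is shorter than that bond at the transition state of the fluoro member, 2.13 Å. And at the methylene end? C5-O3 at the transition state of the trifluoromethyl member, 2.02 Å, is shorter than that bond at the transition state of the fluoro member, 2.08 Å. Within each member, C5-O3 at the transition state of the trifluoromethyl member, 2.02 Å, is shorter than C1-O3, 2.08 Å, and C5-O3 at the transition state of the fluoro member, 2.08 Å, is shorter than C1-O3, 2.13 Å. Where has H3 got to? H3-O8 at the transition state of the fluoro member, 1.67 Å, is longer than that bond at the transition state of the trifluoromethyl member, 1.62 Å. Next come the atoms of the partner. The two members are about the same in the O3-H3 distance, the O3-O9 distance, the charge on O3, the charge on H3, the charge on O9 and the charge on O8, all at the transition state. How does the carbon end compare with the hydrogen transfer? C5-O3 is further along than H3-O8 at the transition state of the trifluoromethyl member, and at the transition state of the fluoro member, H3-O8 is less advanced than C5-O3. And the peroxide bond? O3-O9 is further along than H3-O8 at the transition state of the trifluoromethyl member, and at the transition state of the fluoro member, H3-O8 is less advanced than O3-O9.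

Where does the step end? The reaction energy in electronic energy between the separate, relaxed molecules of the two sides at ωB97M-V/def2-TZVP//B3LYP-D3(BJ)/def2-SVP in the gas phase for the trifluoromethyl member, -51.2 kcal/mol, is higher than that for the fluoro member, -54.6 kcal/mol.

What charge sits on the two alkene carbons? Take C1 to begin with: the charge on C1 at the transition state of the fluoro member, 0.41 e, is more positive than that at the transition state of the trifluoromethyl member, 0.07 e. Then C5: the charge on C5 at the transition state of the fluoro member, -0.26 e, is more negative than that at the transition state of the trifluoromethyl member, -0.17 e. Does the charge on C5 go along with the barrier here?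

In this pair the lower barrier in electronic energy above the separated molecules at ωB97M-V/def2-TZVP//B3LYP-D3(BJ)/def2-SVP in the gas phase goes with the more negative charge on C5 at the transition state.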